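In `CC(=O)[N-:7][N+:6](C)=[CH2:2].C/[CH:1]=[CH:4]/C=O>>CC(=O)[N:7]1[N:6](C)[CH2:2][C@H:1](C)[C@H:4]1C=O`, two bonds have to be made, C2-C1 and N7-C4, while C2-N6 and C1-C4 each drop to a single bond. As drawn, from left to right, this step is a 1,3-dipolar cycloaddition of an azomethine imine to an alkene. The dipole `CC(=O)[N-:7][N+:6](C)=[CH2:2]` is a chain of three atoms: N7 carries the formal negative charge and an acetyl group, N6 carries the formal positive charge and a methyl group, and C2 is a methylene end joined to N6 by a double bond. The alkene `C/[CH:1]=[CH:4]/C=O` has a methyl group on C1 and a formyl group on C4, and these two groups stand trans across the double bond as drawn. The methylene end C2 attaches to the methyl-bearing C1, and the acetyl-bearing N7 attaches to the formyl-bearing C4. The product `CC(=O)[N:7]1[N:6](C)[CH2:2][C@H:1](C)[C@H:4]1C=O` holds a new five-membered ring with both nitrogen atoms neutral and adjacent, and C1 and C4 are now its two stereocentres. The saddle point of the calculation has the exo shape, with the formyl group s-cis to the C1-C4 double bond. Barriers from the separated molecules, in electronic energy, in the gas phase, on geometries optimised at B3LYP-D3(BJ)/def2-SVP. This step's barrier reads 3.9 kcal/mol at B3LYP-D3(BJ)/def2-SVP and 9.3 kcal/mol at B3LYP-D3(BJ)/def2-TZVP, a move by +5.4 kcal/mol. The 97 steps of its class computed alike show +4.2 kcal/mol in the median for that change, eight of ten between +3.5 kcal/mol and +5.0 kcal/mol: this step lies over the upper end of that span. To estimate the barrier at B3LYP-D3(BJ)/def2-TZVP of a next step computed alike, take its barrier at B3LYP-D3(BJ)/def2-SVP, add the median of the class and keep 0.8 kcal/mol as allowance; eight of ten or more of the counted steps lay inside. Taken as it is, this step's barrier at B3LYP-D3(BJ)/def2-SVP misses the one at B3LYP-D3(BJ)/def2-TZVP by 5.4 kcal/mol; adding the median gives 8.1 kcal/mol and leaves 1.2 kcal/mol: outside the allowance. The 97 steps counted include this step.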